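The forecaster thought first of how reluctant a hydrogen on an alkane carbon would be to leave. The reaction in question is `N[C-:7](N)[NH+:6]=[CH2:2].C[CH2:8]C>>C[CH:8](C)[CH2:2][NH:6][CH:7](N)N`. Partner A is `[CH2:2]=[NH+:6][C-:7](N)N`, which bears C2, N6 and C7, and partner B is `C[CH2:8]C`, which bears H8 and C8.

What do the drawings themselves say? In partner A, C7 carries two amino groups and the formal negative charge, and N6 carries the formal positive charge and a double bond to C2. In partner B, C8 is the middle carbon of a chain of three and holds H8. Two bonds form, C7-H8 and C8-C2, and one breaks, C8-H8. C2-N6 drops to a single bond. At the transition state the reacting atoms C8, H8, C7, N6 and C2 make a ring of five atoms.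

How hard should this be? The forecaster reasoned that the two amino groups would make C7 a strong base. It reasoned that H8 would still be very reluctant to leave C8. The forecaster expected hydrogen transfer from an unactivated alkane to be intrinsically difficult, and it expected a barrier to match despite a strongly exothermic change.

Where should the saddle point lie? The forecaster reasoned that a strongly exothermic step should not have a late transition state. It thought that the difficult hydrogen transfer should also rule out a very early one. It concluded that the transition state would be central. The forecaster pictured H8 roughly midway between C8 and C7, and it expected C8-C2 to be still long and only partly formed.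

How many stages does the path have? In the calculation, the path runs in one stage, with a single imaginary frequency of 997i cm-1.

Where does H8 stand on its way across? On the side of partner B, the computed structures have C8-H8 at 1.10 Å at the reactant end of the path and C8-H8 at 1.52 Å at the transition state. On the side of partner A, the path gives C7-H8 at 1.11 Å at the product end of the path and C7-H8 at 1.29 Å at the transition state. The forecast of 1.42 Å for C7-H8 was 0.13 Å too long.

And the new bond between the two partners? It comes out with C8-C2 at 1.54 Å at the product end of the path and C8-C2 at 2.69 Å at the transition state. The forecast of 2.25 Å for C8-C2 was 0.44 Å too short.

For the next question, the charges are IAO charges and the bond orders are of Wiberg's kind, in the IAO basis, at B3LYP-D3(BJ)/def2-SVP. How far has each bond come? The three bonds in play show C7-H8 with a bond order of 0.56 at the transition state, C8-H8 with a bond order of 0.38 and C8-C2 with a bond order of 0.34. The two bonds to N6 show C7-N6 with a bond order of 1.04 and C2-N6 with a bond order of 1.37. Counted as progress, C7-H8 stands at 61% of its change in bond order, and C8-H8 stands at 60% of its change in bond order. C8-C2 stands at 35% of its change in bond order. On average the three forming and breaking bonds stand at 52% of their change in bond order. The blind forecast that the transition state would be central holds: the saddle point is central.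

What moves in the imaginary mode? Of the stretching of the three forming and breaking bonds in the imaginary mode, C8-H8 makes up 55%, and of the stretching of the three forming and breaking bonds in the imaginary mode, C7-H8 makes up 44%. Of the stretching of the three forming and breaking bonds in the imaginary mode, C8-C2 makes up 1%.

What do the two carbons of the new bond carry? One of them shows a charge of -0.44 e on C2 at the reactant end of the path and a charge of -0.25 e on C2 at the transition state. The other shows a charge of -0.21 e on C8 at the reactant end of the path and a charge of -0.26 e on C8 at the transition state.

How do the frontier orbitals of the partners line up? One pairing joins the HOMO of partner A at -4.1 eV at B3LYP-D3(BJ)/def2-SVP and the LUMO of partner B at 1.6 eV at B3LYP-D3(BJ)/def2-SVP. The opposite pairing joins the HOMO of partner B at -8.9 eV at B3LYP-D3(BJ)/def2-SVP and the LUMO of partner A at 0.4 eV at B3LYP-D3(BJ)/def2-SVP. The gap from the HOMO of partner A to the LUMO of partner B at B3LYP-D3(BJ)/def2-SVP, 5.6 eV, is smaller than the gap from the HOMO of partner B to the LUMO of partner A at B3LYP-D3(BJ)/def2-SVP, 9.2 eV.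

What does the climb cost? Energies are given in electronic energy at ωB97M-V/def2-TZVP//B3LYP-D3(BJ)/def2-SVP in the gas phase, unless something else is named, and a barrier is counted from the separated molecules. Shaping the two partners costs energy, and the electronic distortion energy of partner B at B3LYP-D3(BJ)/def2-SVP in the gas phase, 42.3 kcal/mol, is larger than that of partner A, 23.6 kcal/mol. Against that stands an electronic interaction energy of -33.0 kcal/mol between the two distorted partners at the transition state at B3LYP-D3(BJ)/def2-SVP in the gas phase. The 23.6 kcal/mol of electronic energy to distort partner A, the 42.3 kcal/mol of electronic energy to distort partner B and the electronic interaction energy of -33.0 kcal/mol between them add up to the barrier of 32.9 kcal/mol in electronic energy above the separated molecules at B3LYP-D3(BJ)/def2-SVP in the gas phase. For the climb itself, the calculation gives a barrier of 36.6 kcal/mol in electronic energy above the separated molecules at ωB97M-V/def2-TZVP//B3LYP-D3(BJ)/def2-SVP in the gas phase. The blind forecast of 31.0 kcal/mol for the barrier in electronic energy above the separated molecules at ωB97M-V/def2-TZVP//B3LYP-D3(BJ)/def2-SVP in the gas phase was 5.6 kcal/mol too low.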